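Each reactant in `O=[C:7]=[CH:8]F.O=[C:6]=[CH:3]F>>O=[C:7]1[C@@H:8](F)[C:6](=O)[C@@H:3]1F` carries a fluorine atom and a hydrogen atom on its terminal carbon, C8 in one molecule and C3 in the other; that carbon is doubly bonded to a central carbon, C7 or C6, which is doubly bonded to oxygen. The step drawn here, read from left to right, is a [2+2] cycloaddition of two ketenes to a cyclobutane-1,3-dione. The two reactants are one compound, fluoroketene, entering the step twice under different labels. The product `O=[C:6]1[C@H:8](F)[C:7](=O)[C@H:3]1F` is one molecule built on a four-membered carbon ring. The ring runs C7, C8, C6, C3 and back to C7, with the oxygen-bearing carbons C7 and C6 opposite each other. On the product side, C8-C6 forms between the fluorine-bearing carbon of one reactant and the central carbon of the other, and C7-C3 forms between the remaining pair. C8-C7 drops to a single bond, and C3-C6 drops to a single bond. C8 and C3 are drawn as stereocentres in the product.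

Each reaction energy is taken between the separate, relaxed molecules of the two sides; one set of geometries, optimised at B3LYP-D3(BJ)/def2-SVP, serves both levels; all energies are electronic energies in the gas phase. At B3LYP/def2-SVP this step's reaction energy is -38.0 kcal/mol; at B3LYP-D3(BJ)/def2-SVP it is -41.8 kcal/mol: the reaction energy shifts by -3.8 kcal/mol. For this class (52 counted steps), the shift has its median at -7.3 kcal/mol; -7.9 kcal/mol to -5.2 kcal/mol holds eight of ten; among those counted, this step lies over that span. For a further step in this class, take 7.3 kcal/mol off its reaction energy at B3LYP/def2-SVP to estimate the one at B3LYP-D3(BJ)/def2-SVP, give or take 2.1 kcal/mol, that span's farthest reach from its median; that margin is on the change of level alone. Worked on this step, -38.0 kcal/mol less 7.3 kcal/mol makes -45.3 kcal/mol; the value computed at B3LYP-D3(BJ)/def2-SVP is -41.8 kcal/mol; the difference, 3.5 kcal/mol, is outside the margin.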